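`C[CH3:8].[H]/[N:1]=[NH+:5]\[C-:2]=C`

Let us put the two structures on the board and begin where the forecaster began. The forecaster pictured a dipole pushing itself into a plain alkane carbon-hydrogen bond in a single motion. It mistook C2 for the nucleophilic end, which in an azomethine imine like this one is the terminal nitrogen, and reasoned that N1 would be the end that accepts the hydrogen.

Before we go on, we fix the names: partner A is `[H]/[N:1]=[NH+:5]\[C-:2]=C`, which bears N1, C2 and N5, and partner B is `C[CH3:8]`, which bears H8 and C8. The whole change, with labels, is `C[CH3:8].[H]/[N:1]=[NH+:5]\[C-:2]=C>>C=[C:2]([NH:5][NH2:1])[CH2:8]C`. From the drawing alone we can say what has to happen. C8-H8 breaks. N1-H8 forms. C8-C2 forms. The reacting atoms C8, H8, N1, N5 and C2 make a ring of five atoms at the saddle point, and what comes out is `C=C(CC)NN`.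

Now the reasoning toward the barrier. The forecaster argued that nothing on C8 would steady the character developing there, since the carbon belongs to an unactivated alkane. It thought that the carbon-carbon double bond at C2 should dull the supposed nucleophilic end somewhat, and that C2 would have to give up some conjugation on its way toward C8. The forecaster judged that splitting a strong, nonpolar bond would be costly when the acceptor is no strong electrophile, and that the small ring would force a bent hydrogen transfer. The forecaster concluded that the barrier should be high.

On the geometry, the forecaster held that a difficult step of this kind should put the saddle point roughly midway along the hydrogen transfer. It expected H8 to hang between C8 and N1 at equal distances from both. The forecaster concluded that the transition state would be central.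

So much for what the structures suggest to somebody with no computer. We turn to the calculation, and we start with the geometry. The saddle point has C8-C2 at 2.32 Å and N1-H8 at 1.38 Å and C8-H8 at 1.34 Å at the transition state. For scale on the hydrogen's two bonds, the calculation gives C8-H8 measuring 1.10 Å at the reactant end of the path and N1-H8 measuring 1.02 Å at the product end of the path. What moves along the reaction coordinate? The calculation gives a single imaginary frequency of 1426i cm-1. Within that mode, of the stretching of the three forming and breaking bonds in the imaginary mode, N1-H8 makes up 50%, and of the stretching of the three forming and breaking bonds in the imaginary mode, C8-C2 makes up 1%.

Next we ask how far the bonding has changed. A word on definitions: the bond orders are of Wiberg's kind, in the IAO basis and the charges are IAO charges, at B3LYP-D3(BJ)/def2-SVP. At the saddle point we find a bond order of 0.53 for C8-H8 at the transition state and a bond order of 0.41 for N1-H8, and for the carbon-carbon contact a bond order of 0.33 for C8-C2. Averaged over the set, the three forming and breaking bonds have made 40% of their change in bond order on average. As for the course of the path, along the path the bonds change in one stage. We also ask how much charge passes between the two molecules, and the calculation says that partner A has taken up 0.03 e of charge at the transition state.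

Now the energy. The convention for what we write on the board: the level is ωB97M-V/def2-TZVP//B3LYP-D3(BJ)/def2-SVP in the gas phase and the energies are given in electronic energy, unless something else is named; a barrier is counted from the separated molecules. The calculation gives a barrier of 28.7 kcal/mol in electronic energy above the separated molecules at ωB97M-V/def2-TZVP//B3LYP-D3(BJ)/def2-SVP in the gas phase. How does that figure depend on the functional? The calculation finds that on this one geometry the barrier in electronic energy above the separated molecules in the gas phase comes to 27.7 kcal/mol at B3LYP-D3(BJ)/def2-SVP, 29.0 kcal/mol at M06-2X/def2-TZVP and 28.7 kcal/mol at ωB97M-V/def2-TZVP. And where does the cost sit? Split into its parts, the 24.7 kcal/mol of electronic energy to distort partner A, the 25.1 kcal/mol of electronic energy to distort partner B and the electronic interaction energy of -22.1 kcal/mol between them add up to the barrier of 27.7 kcal/mol in electronic energy above the separated molecules at B3LYP-D3(BJ)/def2-SVP in the gas phase. Between the two molecules, the electronic distortion energy of partner A at B3LYP-D3(BJ)/def2-SVP in the gas phase, 24.7 kcal/mol, and that of partner B, 25.1 kcal/mol, are about the same.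

With that on the board we go through the guesses one at a time. On the height of the climb, the blind forecast of 38.0 kcal/mol for the barrier in electronic energy above the separated molecules at ωB97M-V/def2-TZVP//B3LYP-D3(BJ)/def2-SVP in the gas phase came out 9.3 kcal/mol too high. On the bond that H8 is making, the blind forecast of 1.35 Å for N1-H8 at the transition state came out 0.03 Å too short, which counts as a hit. On the bond that H8 is leaving, the forecast of 1.35 Å for C8-H8 came out 0.01 Å too long, which counts as a hit. On the place of the saddle point along the path, the blind forecast that the transition state would be central holds: this is a central transition state.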